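`[H]/[O+]=[C-:1]/[N:9](C)[C:5]#C`

Three atoms, C1, N9 and C5, form the ring of reacting atoms at the saddle point. In the reactant `[H]/[O+]=[C-:1]/[N:9](C)[C:5]#C` the carbon C1 carries a formal negative charge next to a protonated, formally positive oxygen, and it is bonded to N9. That nitrogen holds a methyl group and the alkynyl carbon C5. The product `C#[C:5]/[C:1](O)=[N:9]/C` has the same atoms in another connectivity. The ethynyl group now stands on C1, the oxygen is a plain hydroxyl group, and the formal charges are gone. Reading one structure against the other gives the changes of the step. C1-C5 forms. N9-C5 breaks. C1-N9, drawn single in the reactant, rises to a double bond, and the bond from C1 to the oxygen, drawn double, drops to a single bond. The ethynyl group thus moves from the nitrogen to the neighbouring carbon, and C5 is in contact with both atoms on the way.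

The saddle point and the minima on both sides of it were optimised at B3LYP-D3(BJ)/def2-SVP in the gas phase; every other level named below is a single point on those structures. Two questions are open. How high is the barrier of this shift at the level of the optimisation? What do the other levels give for the same saddle point?

A convention comes before the energies: what follows is electronic energy at B3LYP-D3(BJ)/def2-SVP in the gas phase wherever nothing else is named, with each barrier counted from the minimum at the reactant end of the path. For the migration of the ethynyl group, on the geometries optimised at B3LYP-D3(BJ)/def2-SVP, the saddle point's and those of the minima on both sides, the barrier in electronic energy above the minimum at the reactant end of the path in the gas phase comes to 40.4 kcal/mol at B3LYP-D3(BJ)/def2-SVP, 40.5 kcal/mol at B3LYP/def2-SVP and 44.2 kcal/mol at M06-2X/def2-TZVP.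

The energy of the step as a whole is a separate matter. The optimisation level yields a reaction energy in electronic energy between the minima at the two ends of the path at B3LYP-D3(BJ)/def2-SVP in the gas phase that comes to -33.3 kcal/mol. Next stands a reaction energy in electronic energy between the minima at the two ends of the path at B3LYP/def2-SVP//B3LYP-D3(BJ)/def2-SVP in the gas phase that comes to -33.5 kcal/mol. The third value is a reaction energy in electronic energy between the minima at the two ends of the path at M06-2X/def2-TZVP//B3LYP-D3(BJ)/def2-SVP in the gas phase that comes to -32.2 kcal/mol.

The shifts of the barrier against the optimisation level remain, in the same order of levels. As for the dispersion correction, at B3LYP-D3(BJ)/def2-SVP, in electronic energy, the D3(BJ) dispersion term moves the barrier, counted from the minimum at the reactant end of the path, by 0.1 kcal/mol, which counts as about the same. Going from B3LYP-D3(BJ)/def2-SVP to M06-2X/def2-TZVP//B3LYP-D3(BJ)/def2-SVP, in electronic energy in the gas phase, raises the barrier, counted from the minimum at the reactant end of the path, by 3.8 kcal/mol.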